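`C[CH:2]=[N+:1]=[N-:4].CC(=O)[C:8](C)=[CH2:7]`

Two bonds have to be made here, C2-C8 and N4-C7, and you can read them off the labels in `C[CH:2]=[N+:1]=[N-:4].CC(=O)[C:8](C)=[CH2:7]>>CC(=O)[C@:8]1(C)[C@H:2](C)[N:1]=[N:4][CH2:7]1`. Now look at the double bonds that are drawn. C2-N1 drops to a single bond, and C8-C7 drops to a single bond. N1 and N4 are drawn with a double bond on both sides of the arrow, and both lose their formal charges.

Take stock of the two molecules on the left. In one, C2 carries a methyl group and one hydrogen, N1 is the middle atom with the positive formal charge, and N4 is the terminal atom with the negative formal charge. In the other, C7 is a methylene end, and C8 carries a methyl group and the carbonyl group. On the right of the arrow, C2 is joined to C8 and N4 to C7, and the atoms C2, N1, N4, C7 and C8 make up a ring of five atoms.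

The step drawn here, read from left to right, is a 1,3-dipolar cycloaddition of a diazo compound to an alkene.

Keep one feature of the shape in mind. At the transition state the reacting atoms form a ring of five atoms, and the carbonyl group on C8 is s-trans, with its oxygen on the side of its bond to C8 away from the double bond C8-C7.

You need two conventions before you follow the path. For the numbers ahead, unless something else is named, an energy here is an electronic energy at B3LYP-D3(BJ)/def2-SVP in the gas phase and a barrier is counted from the complex of the two partners. For the changing bonds, charges are IAO charges and bond orders are Wiberg bond orders in the IAO basis. The path has a single stage.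

Start from the reactant end. How long are C2-C8 and N4-C7 at a point on the climb? 27% into the stretch of the path in which the bonds change, the electronic energy at B3LYP-D3(BJ)/def2-SVP in the gas phase stands at 12.2 kcal/mol above the complex of the two partners; C2-C8 is 2.51 Å long (bond order 0.14), N4-C7 is 2.32 Å long (0.19).

Where does the transition state for closing C2-C8 and N4-C7 lie? The transition state is reached at 45% of the stretch of the path in which the bonds change.

What does it cost to bring C2 to C8 and N4 to C7 that far? The calculation gives a 15.5 kcal/mol barrier in electronic energy above the complex of the two partners at B3LYP-D3(BJ)/def2-SVP in the gas phase. Beside it stands a 17.1 kcal/mol barrier in electronic energy above the complex of the two partners at ωB97M-V/def2-TZVP//B3LYP-D3(BJ)/def2-SVP in the gas phase.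

How far have C2-C8, N4-C7 and the other changing bonds come at that point? Judged by how far the bond changes have come at the transition state, 36% on average (under 40% early, over 60% late), the transition state is early; the per cent of the stretch says where it lies on the way, which is another measure.

Look again at C2-C8 and N4-C7. 49% into the stretch of the path in which the bonds change, the electronic energy at B3LYP-D3(BJ)/def2-SVP in the gas phase stands at 15.3 kcal/mol above the complex of the two partners; C2-C8 is 2.26 Å long (bond order 0.35), N4-C7 is 2.08 Å long (0.44). From the point at 49% of that stretch the energy has 38.1 kcal/mol yet to fall to the minimum at the product end of the path. Over the whole step, the calculation finds a -22.8 kcal/mol reaction energy in electronic energy between the minima at the two ends of the path at B3LYP-D3(BJ)/def2-SVP in the gas phase. With the geometries unchanged, a better level, ωB97M-V/def2-TZVP, gives this step a reaction energy of -31.5 kcal/mol.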